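The bonds to make and break in `C[N:1]=[C:8]=Nc1ccc([N+](=O)[O-])cc1.[O:5]=[CH:2][OH:6]>>C[NH:1]/[C:8](=N/c1ccc([N+](=O)[O-])cc1)[O:5][CH:2]=[O:6]` are these: N1-H6 and C8-O5 form, and O6-H6 breaks. As drawn, from left to right, this step is an addition of a carboxylic acid to a carbodiimide over a ring of six, giving the O-acylisourea.

Reading the drawing as somebody who wants this compound in a bottle, I see the acid pass its hydrogen H6 from O6 over to N1, the nitrogen that carries the methyl group. Its other oxygen, O5, bonds to C8, the central carbon of the carbodiimide. On the right-hand side, O5 is the link between C2 and C8, and O6 is the carbonyl oxygen on C2. That means C2-O6 rises to a double bond, O5-C2 drops to a single bond and N1-C8 drops to a single bond. The nitro group on the aryl ring and the methyl group look the same on both sides. Two separate molecules go in and one comes out.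

The saddle point and the minima on both sides were optimised at B3LYP-D3(BJ)/def2-SVP, and each further level here is a single point on those same structures. Two plain questions come from a synthetic chemist. How high is the barrier for this step, and how much energy comes out across it? A third comes straight after: how far do those numbers differ when the level is changed and the structures are left alone?

From here on, energies are given in electronic energy at B3LYP-D3(BJ)/def2-SVP in the gas phase and a barrier is counted from the separated molecules, unless something else is named. For the geometry's own level, the step shows a 2.3 kcal/mol barrier at B3LYP-D3(BJ)/def2-SVP in the gas phase, in electronic energy, above the separated molecules. The step as a whole comes to a -21.4 kcal/mol reaction energy at B3LYP-D3(BJ)/def2-SVP in the gas phase, in electronic energy, between the separate, relaxed molecules of the two sides. That barrier is the reference for each shift that comes next.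

The first level to look at is B3LYP/6-31G(d), with another basis set. Its barrier is an 8.0 kcal/mol barrier at B3LYP/6-31G(d)//B3LYP-D3(BJ)/def2-SVP in the gas phase, in electronic energy, above the separated molecules. Over the whole step it has a -17.3 kcal/mol reaction energy at B3LYP/6-31G(d)//B3LYP-D3(BJ)/def2-SVP in the gas phase, in electronic energy, between the separate, relaxed molecules of the two sides. With B3LYP-D3(BJ)/def2-SVP as the reference, B3LYP/6-31G(d)//B3LYP-D3(BJ)/def2-SVP gives a barrier, counted from the separated molecules, that is 5.7 kcal/mol higher, in electronic energy in the gas phase.

Next comes ωB97M-V/def2-TZVP, with a different functional and a different basis set. The saddle point now carries a 9.1 kcal/mol barrier at ωB97M-V/def2-TZVP//B3LYP-D3(BJ)/def2-SVP in the gas phase, in electronic energy, above the separated molecules. The step as a whole comes to a -19.3 kcal/mol reaction energy at ωB97M-V/def2-TZVP//B3LYP-D3(BJ)/def2-SVP in the gas phase, in electronic energy, between the separate, relaxed molecules of the two sides. With B3LYP-D3(BJ)/def2-SVP as the reference, ωB97M-V/def2-TZVP//B3LYP-D3(BJ)/def2-SVP gives a barrier, counted from the separated molecules, that is 6.8 kcal/mol higher, in electronic energy in the gas phase.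

Then ωB97X-D/def2-SVP returns to the basis set of the geometries. Here the calculation has a 5.3 kcal/mol barrier at ωB97X-D/def2-SVP//B3LYP-D3(BJ)/def2-SVP in the gas phase, in electronic energy, above the separated molecules. For the whole step there is a -23.2 kcal/mol reaction energy at ωB97X-D/def2-SVP//B3LYP-D3(BJ)/def2-SVP in the gas phase, in electronic energy, between the separate, relaxed molecules of the two sides. With B3LYP-D3(BJ)/def2-SVP as the reference, ωB97X-D/def2-SVP//B3LYP-D3(BJ)/def2-SVP gives a barrier, counted from the separated molecules, that is 3.0 kcal/mol higher, in electronic energy in the gas phase.

One more level uses that basis set too. Over the whole step it has a -24.9 kcal/mol reaction energy at PBE0-D3(BJ)/def2-SVP//B3LYP-D3(BJ)/def2-SVP in the gas phase, in electronic energy, between the separate, relaxed molecules of the two sides. With B3LYP-D3(BJ)/def2-SVP as the reference, PBE0-D3(BJ)/def2-SVP//B3LYP-D3(BJ)/def2-SVP moves the barrier, counted from the separated molecules, by no more than 0.6 kcal/mol, in electronic energy in the gas phase: the two values count as about the same. The saddle point carries a 1.7 kcal/mol barrier at PBE0-D3(BJ)/def2-SVP//B3LYP-D3(BJ)/def2-SVP in the gas phase, in electronic energy, above the separated molecules, and beside it stands a 13.9 kcal/mol barrier at PBE0-D3(BJ)/def2-SVP//B3LYP-D3(BJ)/def2-SVP in the gas phase, in electronic energy, above the complex of the two partners. Keep basis-set superposition in mind: with a double-zeta basis, partners that sit close use each other's basis functions, so the complex and the saddle point both come out a few kcal/mol too low relative to the separated molecules.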